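Here is our step on the board: `COc1ccc(-n2c(-c3c(F)cc(F)cc3F)cn[c:3]2[Br:2])cc1.[Cu:4]<-1([N:1]2CCCC2=O)<-[n]2c(-c3[n]1cccc3)cccc2>>[Cu:4]<-1([N:1]2C(CCC2)=O)(<-[n]2ccccc2-c2cccc[n]12)([c:3]1ncc(-c2c(cc(F)cc2F)F)n1-c1ccc(cc1)OC)[Br:2]`. We walk in from the methoxy group, along its benzene ring and onto a nitrogen of the imidazole. That nitrogen is bonded to the ring carbon bearing the trifluorophenyl group and to C3, and C3 carries Br2. From Br2 we step across to the other molecule and arrive at the metal, Cu4. At the start the two molecules form one complex. At the start the aryl halide lies beside the complex and is not bound to Cu4, so the barrier holds its whole approach. At the start Cu4 holds bipyridine and a deprotonated pyrrolidinone. In the drawing an arrow marks a bond for which the ligand gives both electrons. The drawing shows an oxidative addition of an aryl halide to a neutral copper complex. By the drawing, Cu4-C3 and Cu4-Br2 form, and C3-Br2 breaks. The origin of both geometries and energies is a neural network potential, OrbMol v2. The complex was taken as a singlet throughout.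

The forecaster was given the drawing, the kind of step, the method and a note on the starting form, but no number. The forecaster took the electron-rich copper at Cu4 as the nucleophile, with the anionic lactam nitrogen N1 raising the filled metal levels and favouring insertion into the C3-Br2 bond. It judged C3 electron-poor, set between the ring nitrogens of the imidazole, with the trifluorophenyl group withdrawing further. It pictured the aryl rings as twisted, leaving the approach to C3 hindered but not blocked. It reasoned that part of the attraction in the loose encounter pair had to be paid back, and that oxidising the metal cost energy because copper holds its d electrons tightly, which pointed to a substantial barrier moderated by the activated carbon. The forecaster judged that the crowded copper product gained strong bonds to carbon and bromine, yet that these hardly repaid the broken bond and the oxidation cost, which placed the end modestly uphill. From an uphill step it expected a fairly late saddle point, with Cu4-C3 almost formed and C3-Br2 well stretched.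

Now we put the calculated structures beside that reasoning. C3-Br2 moves from 1.87 Å at the outset to 2.19 Å at the top and to 2.90 Å at the finish. Cu4-C3 passes from 2.00 Å at the top to 1.87 Å at the finish, and at the top Cu4-Br2 is 2.37 Å, at the finish 2.31 Å. At the top the angle C3-Cu4-Br2 is 59°, at the finish 87°, and the angle N1-Cu4-C3 is 94° at the top and 85° at the finish. Cu4-N1 is 1.95 Å at the top and 1.90 Å at the finish.

We turn to the energies. OrbMol v2 was fitted to ωB97M-V/def2-TZVPD, and a small network taught at this level on similar steps corrected the electronic energies. The electronic energies hold no zero-point energy. Gas-phase electronic energy is meant, counted from the starting form. We now have a 19.5 kcal/mol barrier. The barrier counts from one conformer and arrangement of the partners, and a lower one is not ruled out. The second minimum sits 12.6 kcal/mol above the first. We also write down a barrier that comes to 6.9 kcal/mol for the way back.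

We set the verdicts on the board one by one. The guess of 23.0 kcal/mol for the barrier was 3.5 kcal/mol too high. The guess of 7.0 kcal/mol for end minus start turned out 5.6 kcal/mol too low. The forecast of 2.00 Å for Cu4-C3 in the transition structure met the computed value, and on C3-Br2 at the saddle the forecaster named 2.25 Å, which is 0.06 Å too long.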